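Let us put the step on the board: `c1[n:6]cnc2n([C@H]3C[C@@H]([C@](CO)(C#C)O3)O)cnc12.[CH3:2][Br:3]>>c12ncn([C@@H]3O[C@@](CO)(C#C)[C@@H](O)C3)c1nc[n+:6](c2)[CH3:2].[Br-:3]`. The substrate has a fused pair of rings, one five-membered and one six-membered. One nitrogen of the five-membered ring carries an oxygen-containing five-membered ring with ethynyl, hydroxymethyl and hydroxyl groups. N6 belongs to the other ring of the pair: its two neighbours are ring carbons that each bear one hydrogen, and it carries no substituent. C2 bears three hydrogens and Br3. In the same step, N6-C2 forms and C2-Br3 breaks. In the products N6 has a formal positive charge and Br3 stands alone as an anion. What happens here is a substitution of halide by the ring nitrogen of a pyridine-type ring.

How high is the barrier of this step? Does one number answer that, and what becomes of it when the kind of energy changes? From where do we count it?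

We need our convention on the board: the scale is gas-phase electronic energy, from the separate molecules, except where stated. The energies and coordinates were computed with OrbMol v2, a neural network potential. Our saddle point carries a barrier of 29.8 kcal/mol above the separate molecules, in electronic energy. The barrier is that of one starting conformer.

Now we turn to free energy. The treatment of low modes after Grimme gives each vibration an entropy between that of a harmonic oscillator and that of a free rotor, the closer to the rotor the softer the vibration, while zero-point energy and enthalpy stay harmonic. With that treatment, this step carries a barrier of 41.6 kcal/mol above the separated molecules, in free energy (low modes treated after Grimme, 1 atm and 298 K). Put as a shift, the barrier measured from the separated molecules rises by 11.8 kcal/mol as free energy is used instead of electronic energy.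

What about the other question, the place from which we count? Back in electronic energy, the same saddle point also carries a barrier of 31.9 kcal/mol above the partners' complex, in electronic energy. From the complex of the two partners the electronic barrier is 2.1 kcal/mol higher than from the separated molecules. Now free energy once more: here the saddle point carries a barrier of 34.2 kcal/mol above the two partners' complex, in free energy. The potential stands in for ωB97M-V in def2-TZVPD.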